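Let us start with what is drawn on the board. The reactant is `C=[CH:8][N:9](N)[C:6](=C)[OH:3]`. The nitrogen N9 carries three things: an amino group, a vinyl group attached through C8, and the carbon C6. That carbon C6 in turn bears a terminal methylene and the hydroxyl oxygen O3. The products are `C=[CH:8][OH:3]` and `C=[C:6]=[N:9]N`. Reading across, C8-O3 forms, N9-C8 breaks and C6-O3 breaks, while N9-C6 rises to a double bond. The four reacting atoms O3, C6, N9 and C8 make up a ring of four atoms at the transition state, and the oxygen moves from one carbon to the other across the nitrogen.

What would one say from the structures alone? The forecaster reasoned that a cyclic arrangement this small is orbitally awkward, so the barrier should be well above that of a six-centre process. It thought that the cumulated carbon-nitrogen double bond being made would help somewhat. It reasoned that the amino lone pair would steady positive character at N9. The vinyl carbon C8 was expected to accept the incoming oxygen only reluctantly. On sequence, the forecaster pictured the oxygen as already poised near C8, so the bond C8-O3 should start to form before N9-C8 stretches. The forecaster concluded that the saddle point would be central, and that the path would run in two phases, oxygen transfer and then nitrogen-carbon rupture.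

Now we walk the path. Two conventions for the board: what follows is electronic energy at B3LYP-D3(BJ)/def2-SVP in the gas phase wherever nothing else is named, with each barrier counted from the minimum at the reactant end of the path; and the bond orders are of Wiberg's kind, in the IAO basis.

We stop at a point on the way up and look at the three distances around the ring. 26% into the stretch of the path in which the bonds change, the electronic energy at B3LYP-D3(BJ)/def2-SVP in the gas phase stands at 47.4 kcal/mol above the minimum at the reactant end of the path; C8-O3 is 2.08 Å long (bond order 0.09), N9-C8 is 1.70 Å long (0.85), C6-O3 is 1.38 Å long (0.99).

Where is the top of the path, and how high is the barrier? For the position, the transition state comes at 58% of the stretch of the path in which the bonds change. The climb comes out as an 85.9 kcal/mol barrier in electronic energy above the minimum at the reactant end of the path at B3LYP-D3(BJ)/def2-SVP in the gas phase. A second functional on the same geometry yields an 85.4 kcal/mol barrier in electronic energy above the minimum at the reactant end of the path at ωB97M-V/def2-TZVP//B3LYP-D3(BJ)/def2-SVP in the gas phase. On the height, then: the blind forecast of 47.0 kcal/mol for the barrier in electronic energy above the minimum at the reactant end of the path at B3LYP-D3(BJ)/def2-SVP in the gas phase was 38.9 kcal/mol too low. The blind forecast that the transition state would be central holds: judged by how far the bond changes have come, the transition state is central.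

Beyond the top, the thing to watch is what is left of the two old bonds at N9 and at C6, and what the new bond at C8 looks like. 76% into the stretch of the path in which the bonds change, the electronic energy at B3LYP-D3(BJ)/def2-SVP in the gas phase stands at 78.3 kcal/mol above the minimum at the reactant end of the path; C8-O3 is 1.44 Å long (bond order 0.89), N9-C8 is 2.26 Å long (0.10), C6-O3 is 1.69 Å long (0.46).

Do the bonds change as one or in sequence? Of the two bonds that break, along the path C6-O3 lags behind N9-C8. Their markers can be put on the board side by side: N9-C8 reaches half of its change at 48% of the stretch of the path in which the bonds change, and C6-O3 reaches half of its change at 73% of that stretch. The new bond has its own marker: C8-O3 reaches half of its change at 53% of that stretch. Regarding the new bond against the nitrogen-carbon bond, the blind forecast that C8-O3 would change before N9-C8 along the path stays open: the calculation does not settle it. And for the shape of the whole path, the forecast that the path would run in two stages does not hold: the path has a single stage.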